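`C[N-:7][N+:3]#[C:2]C(F)(F)F.CO[C:5](C)=[CH2:6]`

Both reactions start from the same molecule, `C[N-:7][N+:3]#[C:2]C(F)(F)F`, with a methyl group on N7 and a trifluoromethyl group on C2. In both, it meets an alkene with a methylene end, C6, and a substituted carbon, C5, that carries a methyl group. In both, C2-C6 and N7-C5 form, and a ring of five atoms closes: N7, N3, C2, C6 and C5. C6-C5 drops to a single bond. C2-N3, drawn as a triple bond, ends as a double bond in the product.

One group differs. The other substituent on C5 is a methoxy group in `[CH2:6]=[C:5](C)OC`, the methoxy member, and a methyl group in `[CH2:6]=[C:5](C)C`, the methyl member. C5 is one end of the forming bond N7-C5: the group sits directly on a reacting atom. What does this change do to the barrier? How far has each new bond come at the transition state, and how evenly do the two change? Does the end of the step move?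

The barrier comes first. For the energies, the level is ωB97M-V/def2-TZVP//B3LYP-D3(BJ)/def2-SVP in the gas phase and the energies are given in electronic energy, unless something else is named; a barrier is counted from the separated molecules. In the calculation, from the methyl member to the methoxy member the barrier in electronic energy above the separated molecules at ωB97M-V/def2-TZVP//B3LYP-D3(BJ)/def2-SVP in the gas phase goes down by 1.1 kcal/mol, from 6.8 kcal/mol to 5.7 kcal/mol.

Now the transition states, bond by bond. Here by bond order is meant the Wiberg bond order in the IAO basis, at B3LYP-D3(BJ)/def2-SVP. The group stands on C5. The bond to ask about next is N7-C5. How far has it come in each member? The share of its change in bond order that N7-C5 has made at the transition state of the methoxy member, 8%, is smaller than that at the transition state of the methyl member, 14%.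

What of the other new bond, C2-C6, and of the mean of the two? The two members are about the same in the mean share of their change in bond order that the two forming bonds have made and the share of its change in bond order that C2-C6 has made, all at the transition state. Within the methoxy member, C2-C6 is further along than N7-C5 at the transition state of the methoxy member.

How evenly do the two forming bonds change? The synchronicity at the transition state of the methyl member, 0.72, is larger than that at the transition state of the methoxy member, 0.49. As for where the transition state stands along the path, the transition state is early in both members.

Where does the step end? The products are `CO[C@@:5]1(C)[CH2:6][C:2](C(F)(F)F)=[N:3][N:7]1C` and `C[N:7]1[N:3]=[C:2](C(F)(F)F)[CH2:6][C:5]1(C)C`, and the ring in each still holds the varied group on C5. The reaction energy in electronic energy between the separate, relaxed molecules of the two sides at ωB97M-V/def2-TZVP//B3LYP-D3(BJ)/def2-SVP in the gas phase for the methyl member, -74.9 kcal/mol, and that for the methoxy member, -74.5 kcal/mol, are about the same.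

And the two barriers at the geometry's own level? The barrier in electronic energy above the separated molecules at B3LYP-D3(BJ)/def2-SVP in the gas phase for the methoxy member, -0.1 kcal/mol, is lower than that for the methyl member, 2.1 kcal/mol.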